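In `COC(=O)[C:1](C#N)=[N+:2]=[N-:9]` the diazo carbon C1 carries a methyl ester group and a cyano group, and it is joined to N2, which is joined to the terminal N9. In `[CH2:4]=[CH:5]C#N` the carbon C5 bears a cyano group, while C4 is an unsubstituted methylene end. On the way to `COC(=O)[C@:1]1(C#N)[N:2]=[N:9][CH2:4][C@H:5]1C#N` the new bonds C1-C5 and N9-C4 form, and C5-C4 and C1-N2 drop to single bonds. The product ring, as drawn, has five members and keeps a nitrogen-nitrogen double bond.

How high should the climb be? The forecaster reasoned that ester and cyano groups on the diazo carbon make the dipole electron-poor. It reasoned that the alkene is electron-poor as well, so that neither partner would be a good donor. From this mismatch the forecaster expected a barrier above that of an ordinary diazo ester with an acrylate, yet not a prohibitive one.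

What should the ring closure release? The forecaster expected the trade of a carbon-carbon pi bond and the cumulated diazo unit for two sigma bonds to be strongly downhill. It thought that the lost conjugation at the diazo carbon and the new quaternary centre would take back part of the gain.

A convention comes before any energy: barriers are counted from the separated molecules; unless something else is named they are given in electronic energy, in the gas phase, at ωB97M-V/def2-TZVP//B3LYP-D3(BJ)/def2-SVP. For this saddle point the calculation gives a barrier of 22.5 kcal/mol in electronic energy above the separated molecules at ωB97M-V/def2-TZVP//B3LYP-D3(BJ)/def2-SVP in the gas phase. The blind forecast of 19.0 kcal/mol for the barrier in electronic energy above the separated molecules at ωB97M-V/def2-TZVP//B3LYP-D3(BJ)/def2-SVP in the gas phase came out 3.5 kcal/mol too low. Across the whole step the result is a reaction energy of -23.5 kcal/mol in electronic energy between the separate, relaxed molecules of the two sides at ωB97M-V/def2-TZVP//B3LYP-D3(BJ)/def2-SVP in the gas phase. On this second quantity, the blind forecast of -33.0 kcal/mol for the reaction energy in electronic energy between the separate, relaxed molecules of the two sides at ωB97M-V/def2-TZVP//B3LYP-D3(BJ)/def2-SVP in the gas phase came out 9.5 kcal/mol too low.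

From where else can the climb be counted? The two partners form a complex, and from that starting point the same saddle point has a barrier of 28.9 kcal/mol in electronic energy above the complex of the two partners at ωB97M-V/def2-TZVP//B3LYP-D3(BJ)/def2-SVP in the gas phase. At the level of the geometries, counted from the complex of the two partners the barrier in electronic energy at B3LYP-D3(BJ)/def2-SVP in the gas phase is 8.4 kcal/mol higher than counted from the separated molecules. Keep basis-set superposition in mind: with a double-zeta basis, partners that sit close use each other's basis functions, so the complex and the saddle point both come out a few kcal/mol too low relative to the separated molecules.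

What do other levels make of the same geometries? On the geometries optimised at B3LYP-D3(BJ)/def2-SVP, the saddle point's and those of the minima on both sides, the barrier in electronic energy above the separated molecules in the gas phase comes to 17.4 kcal/mol at B3LYP-D3(BJ)/def2-SVP, 23.5 kcal/mol at B3LYP/6-31G(d), 24.1 kcal/mol at M06-2X/def2-TZVP and 22.5 kcal/mol at ωB97M-V/def2-TZVP. Against the geometry's own level, in electronic energy in the gas phase, the change from B3LYP-D3(BJ)/def2-SVP to B3LYP/6-31G(d)//B3LYP-D3(BJ)/def2-SVP raises the barrier, counted from the separated molecules, by 6.1 kcal/mol. Likewise, in electronic energy in the gas phase, the change from B3LYP-D3(BJ)/def2-SVP to M06-2X/def2-TZVP//B3LYP-D3(BJ)/def2-SVP raises the barrier, counted from the separated molecules, by 6.8 kcal/mol.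

What does a surrounding medium do? For the acetonitrile model, going from the gas phase to the SMD (solvation model based on density) continuum model of acetonitrile at B3LYP-D3(BJ)/def2-SVP, in electronic energy, moves the barrier, counted from the separated molecules, by 0.8 kcal/mol, which counts as about the same. For the toluene model, going from the gas phase to the SMD (solvation model based on density) continuum model of toluene at B3LYP-D3(BJ)/def2-SVP, in electronic energy, moves the barrier, counted from the separated molecules, by 0.3 kcal/mol, which counts as about the same.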